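What did the forecaster have to work with? It had the drawn structures, the list of bonds that change, and the questions put to it. It had no energy, no length and no bond order from any calculation.

What do the structures say to anyone who reads them? The reactant is `CC(N)[CH:6](N)[OH:7]`. C6 carries an amino group, the hydrogen H6, the hydroxyl oxygen O7 and the rest of the carbon chain; O7 carries H7. The products are `CC(N)[C:6](N)=[O:7]` and `[H][H]`. Between the two sides C6-H6 breaks, O7-H7 breaks, H7-H6 forms, and C6-O7 rises to a double bond. The reacting atoms C6, O7, H7 and H6 form a ring of four atoms at the transition state.

How high did the forecaster think the barrier would be? The forecaster reasoned that two hydrogens on neighbouring atoms would have to meet within a tight four-membered arrangement, and it expected this to be costly. It thought that the carbon-oxygen double bond would be only partly there to pay for it. The forecaster argued that the amino group and the alkyl branch on C6 should ease the departure of H6 with hydride character. It expected the nitrogen next to the new carbonyl group to add driving force. The forecaster concluded that these helpers would take something off the barrier, but that the four-membered arrangement would keep it large.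

What did it think of the geometry? The forecaster expected C6-H6 to be clearly stretched beyond its normal length at the transition state. It expected H7-H6 to be longer than in dihydrogen. The forecaster judged that the two sides should differ by only a small energy, and it guessed a central transition state.

The energies are electronic energies at B3LYP-D3/TZVP in the gas phase, each side as the set optimised it, each molecule on its own: the energies and the saddle point come from the RGD1 data set, which assigned the saddle point to this reaction with a trained classifier and reports no path followed from it at a DFT level. Ours are the bond orders (Wiberg, IAO basis) and the IAO charges, at B3LYP-D3(BJ)/def2-SVP on the set's geometries.

What does the forming bond look like at the saddle point? The optimised structure has H7-H6 measuring 1.31 Å at the transition state. For this distance, the forecast of 1.02 Å for H7-H6 came out 0.29 Å too short.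

And the bond from carbon to the leaving hydrogen? The same structure shows C6-H6 measuring 2.04 Å. The forecast of 1.55 Å for C6-H6 came out 0.49 Å too short.

What of the third bond, from oxygen to H7? It appears as O7-H7 measuring 1.08 Å, and the Wiberg analysis adds that the bond order of O7-H7 at the transition state, 0.53, is larger than that of C6-H6, 0.20. The carbon-oxygen bond is found as C6-O7 with a bond order of 1.17 at the transition state.

How far has each bond come? In shares of the change in bond order, C6-H6 has made 78% of its change in bond order, while O7-H7 has made 39% of its change in bond order. For the new bond between the two hydrogens, H7-H6 has made 27% of its change in bond order. Setting the breaking bond at carbon beside each of the others: C6-H6 is further along than O7-H7 at the transition state, and at the transition state, H7-H6 is less advanced than C6-H6.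

Where does that place the saddle point between the two sides? On average the three forming and breaking bonds stand at 48% of their change in bond order at the transition state. On its position, the blind forecast that the transition state would be central holds: the saddle point is central.

How do the two sides compare in energy? The calculation finds a reaction energy of 4.2 kcal/mol. For the way back there is a 69.2 kcal/mol reverse barrier above the separate products.

How high is the forward climb? It comes out as a barrier above the reactant that comes to 73.4 kcal/mol. Here the blind forecast of 74.0 kcal/mol for the barrier came out 0.6 kcal/mol too high, which counts as a hit.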